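What can a reader of structures alone work out? The forecaster saw the reaction as drawn, `n1cnc(s1)NS(=O)(=O)c1[cH:3][cH:8][c:1](c(c1)C#N)Oc1ccccc1[C@@H]1N(C(=O)CC1)C.F[C:5](F)F>>S(=O)(Nc1sncn1)(C1=CC(C#N)=[C:1](Oc2ccccc2[C@H]2CCC(N2C)=O)[C@H:8]([CH:3]1)[C:5](F)(F)F)=O`, together with the bonds that change, and it saw no number of the calculation. The step is an attack of a small carbon radical on a carbon of a six-membered aromatic ring. In the drawing, C8 is a ring carbon with one hydrogen, bonded to C1 and C3, and C1 carries the oxygen that links the two benzene rings. One bond forms, C8-C5, and the product has the trifluoromethyl carbon C5 on C8.

What can be reasoned from that drawing, with no number in hand? The forecaster reasoned that the trifluoromethyl radical was electrophilic and highly reactive. It expected a strong new bond to carbon and a clearly exothermic addition. That should mean an early transition state with a long forming bond. The forecaster judged that the sulfonyl and cyano groups would slightly weaken the ring's attraction for the radical. It argued that the oxygen on C1, ortho to C8, would work the other way. It also thought that the oxygen and the cyano group could stabilize the spin in the adduct, mistakenly in the case of the cyano group, which sits meta to C8 on a carbon that carries little spin. These influences should leave the barrier close to that of simple arenes. The forecaster assumed that attraction from the large substrate would bring the transition state down relative to the isolated molecules. For C8-C5 it expected a length stretched beyond that of a finished bond.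

Each of these claims needs a number, and each number needs a stated basis. Barriers start from the separated molecules, as gas-phase electronic energy. The origin of the structures and energies is OrbMol v2, a neural network potential.

What separates the two sides in energy? The computation yields a reaction energy of -18.1 kcal/mol between the isolated, relaxed molecules of both sides. How high is the climb itself? The addition has a barrier of 3.6 kcal/mol. The blind forecast of 3.5 kcal/mol for the barrier proved 0.1 kcal/mol too low. The path was traced from one starting conformer.

What must be checked next is the geometry, beginning with the ring bonds at C8. The reactant has C8-C3 at 1.38 Å at the path's start and C1-C8 measuring 1.39 Å at the start of the path. The transition state shows C8-C3 at 1.41 Å in the transition state and C1-C8 measuring 1.41 Å at the saddle point. The product has C8-C3 of length 1.50 Å at the product end of the path and C1-C8 measuring 1.50 Å at the product end of the path.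

That leaves the forming bond itself. The optimised structures have a C8-C5 distance of 1.56 Å at the path's product end, against C8-C5 measuring 2.20 Å in the transition state. The guess of 2.30 Å for C8-C5 lay 0.10 Å too long. The potential was fitted to ωB97M-V in def2-TZVPD. The energy of the separated reactants was raised by four tenths of a kcal/mol, a shift fitted to DFT on like steps.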